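Let us put the two molecules on the board, `COC(=O)[CH:7]=[N+:3]=[N-:1]` and `FC(F)[C:9]#[CH:5]`, and read what stands where. In the diazo ester, C7 carries the ester group and one hydrogen, and it is bonded to N3, which in turn is bonded to the terminal N1. N1 carries no substituent at all. In the alkyne, C9 carries the difluoromethyl group, and C5 at the other end of the triple bond carries a hydrogen.

We can join these ends in two ways. One way joins C7 to C9 and N1 to C5: `COC(=O)[CH:7]=[N+:3]=[N-:1].FC(F)[C:9]#[CH:5]>>COC(=O)[C@@H:7]1[N:3]=[N:1][CH:5]=[C:9]1C(F)F`. We call this the path of the substituted carbon at carbon, and its product has the difluoromethyl group on the ring atom next to C7. The other way joins C7 to C5 and N1 to C9: `COC(=O)[CH:7]=[N+:3]=[N-:1].FC(F)[C:9]#[CH:5]>>COC(=O)[C@@H:7]1[N:3]=[N:1][C:9](C(F)F)=[CH:5]1`. We call this the path of the substituted carbon at nitrogen, and here the difluoromethyl group stands on the ring atom next to N1. On either path two bonds form and a ring of five atoms closes. C7-N3 drops to a single bond, and the triple bond between the alkyne carbons becomes a double bond. The two products are isomers, told apart by the place of the difluoromethyl group.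

What can be guessed from the drawings alone? Let us hear a forecaster who has the structures and no numbers. The forecaster reasoned that C7 would be the nucleophilic end of the diazo ester and N1 the electrophilic end. It reasoned that the difluoromethyl group would pull electron density from C9 and leave C5 as the accepting site. The forecaster expected that C7 would pair with C5 and N1 with C9. The forecaster argued that the other pairing would bring the ester group and the difluoromethyl group together at the new carbon-carbon bond. It thought that the difluoromethyl group beside the bare N1 would meet nothing in its way. The forecaster judged that both arguments would point to the same pairing. The forecaster expected that the substituted carbon at nitrogen path would have the lower barrier.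

The setting, unless another is named: electronic energy, ωB97M-V/def2-TZVP//B3LYP-D3(BJ)/def2-SVP, the gas phase; a barrier is measured from the separated molecules. As for the two barriers, the blind forecast that the substituted carbon at nitrogen path would have the lower barrier does not hold: the barrier in electronic energy above the separated molecules at ωB97M-V/def2-TZVP//B3LYP-D3(BJ)/def2-SVP in the gas phase on the substituted carbon at nitrogen path, 16.1 kcal/mol, and that on the substituted carbon at carbon path, 16.0 kcal/mol, are about the same.

Now the geometry at the two saddle points. On each path the reacting atoms form a ring of five atoms at the transition state, and the shape is s-trans: the carbonyl oxygen lies on the side of its bond to C7 away from C7-N3. How far apart are the atoms that have to bond, and how far has each new bond come? By bond order is meant the Wiberg bond order in the IAO basis, at B3LYP-D3(BJ)/def2-SVP. For the pairing of C7 with C9, the saddle point shows C7-C9 at 2.22 Å and N1-C5 at 2.25 Å at the transition state of the substituted carbon at carbon path. In terms of bond order, C7-C9 has made 30% of its change in bond order, and N1-C5 has made 27% of its change in bond order. We turn to the pairing of C7 with C5, where the saddle point shows C7-C5 at 2.19 Å and N1-C9 at 2.30 Å at the transition state of the substituted carbon at nitrogen path. Here C7-C5 has made 32% of its change in bond order, and N1-C9 has made 23% of its change in bond order.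

Let us write the two barriers next to each other on the board. The barrier in electronic energy above the separated molecules at ωB97M-V/def2-TZVP//B3LYP-D3(BJ)/def2-SVP in the gas phase of the substituted carbon at carbon path and that of the substituted carbon at nitrogen path lie 0.1 kcal/mol apart, which counts as about the same. The substituted carbon at carbon path and the substituted carbon at nitrogen path lie too close to name a winner.

Where do the saddle points lie along the reaction coordinate? The transition state is early in both paths.

Now we follow each path to its ring. The reaction energy in electronic energy between the separate, relaxed molecules of the two sides at ωB97M-V/def2-TZVP//B3LYP-D3(BJ)/def2-SVP in the gas phase on the substituted carbon at carbon path, -52.2 kcal/mol, is lower than that on the substituted carbon at nitrogen path, -50.8 kcal/mol.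

One further pair of barriers goes on the board beside the others: the barrier in electronic energy above the separated molecules at B3LYP-D3(BJ)/def2-SVP in the gas phase on the substituted carbon at carbon path, 11.6 kcal/mol, is lower than that on the substituted carbon at nitrogen path, 12.7 kcal/mol.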